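`C1CC1[N+:4](=[CH2:3])[O-:2].c1coc([C:6]#[N:8])n1>>c1coc([C:6]2=[N:8][CH2:3][N:4](C3CC3)[O:2]2)n1`

`C1CC1[N+:4](=[CH2:3])[O-:2].CCC[C:6]#[N:8]>>CCC[C:6]1=[N:8][CH2:3][N:4](C2CC2)[O:2]1`

Taken from left to right as drawn, the one reaction is a 1,3-dipolar cycloaddition of a nitrone to a cyano group and so is the other.

One thing separates the two drawings: the group on C6, an oxazol-2-yl ring in the oxazol-2-yl member and a straight propyl chain in the propyl member. The left-hand side of each reaction holds two separate molecules. One of them is the same in both members: a nitrone with C3 as its methylene end, a cyclopropyl ring and a positive charge on N4, and a negative charge on O2. The other is the partner with the cyano group, C6 triple-bonded to N8. The right-hand side of each reaction holds one molecule with a five-membered ring of O2, N4, C3, N8 and C6. Two bonds are new there: C3-N8 and O2-C6. C3-N4 drops to a single bond. N8-C6 is triple on the left and double on the right. The formal charges on N4 and O2 are gone on the right. The changed group sits directly on C6, an atom whose bonds change. On the left, C6 is the cyano carbon; on the right, it is the ring carbon between O2 and N8. The oxazol-2-yl group is attached through its carbon between the ring oxygen and the ring nitrogen, the propyl group through the methylene end of its chain.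

Structures are not part of the comparison: reactants and products are the gas-phase ones in both media; reaction energies are ranked with their signs, the more negative being the lower, and not ranked at 1.0 kcal/mol or less apart; both reaction energies are defined alike: the difference between the separate, relaxed molecules of the two sides, with the left-hand side subtracted; only the medium changes; the reaction energies stay electronic and at B3LYP-D3(BJ)/def2-SVP.

The reaction energies in the gas phase are -28.8 kcal/mol (the oxazol-2-yl member) and -26.3 kcal/mol (the propyl member); the oxazol-2-yl member's reaction energy is the lower of the two, by 2.5 kcal/mol.

In a conductor-like polarizable continuum model of acetonitrile the reaction energy of the oxazol-2-yl member is -25.8 kcal/mol and that of the propyl member -20.4 kcal/mol: a difference of 5.4 kcal/mol, and the oxazol-2-yl member lies lower.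

The difference, the propyl member's reaction energy less the oxazol-2-yl member's, is itself a reaction energy: that of a formal exchange, the propyl member's reaction run forwards and the oxazol-2-yl member's run backwards.

Between the gas phase and the conductor-like model of acetonitrile the shifts in reaction energy are +3.0 kcal/mol for the oxazol-2-yl member, +5.9 kcal/mol for the propyl member; that takes the difference from +2.5 kcal/mol to +5.4 kcal/mol: a change of 2.9 kcal/mol.

From 43 reactions of this class 48 pairs were formed and counted: the median shift of a reaction energy is 5.1 kcal/mol in size, the median change of a difference 0.7 kcal/mol; eight in ten differences change by 2.6 kcal/mol or less; a lower member can be named in the gas phase in 27 pairs: in the conductor-like model of acetonitrile the same member is lower in 25, the other in 2, and the call is too close in none; that count includes this pair.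

If the pair is a new one of this class, the difference in the gas phase serves as the estimate in the conductor-like model of acetonitrile, to within 2.6 kcal/mol eight times out of ten; of the 27 ranked pairs the ranking survives in 25; the 0.7 kcal/mol of a difference compares with 5.1 kcal/mol for a reaction energy on its own: at least double; the 2.6 kcal/mol reflects how the differences scatter, not how accurate the continuum model is.

This pair: a change of 2.9 kcal/mol in the difference, outside the 2.6 kcal/mol that covers eight pairs in ten; and the oxazol-2-yl member keeps the lower reaction energy from the gas phase to the conductor-like model of acetonitrile.

How often such an estimate holds was counted on some computed cases of the class; for further cases it may hold less often.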